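The forecaster had the drawn structures in front of it, along with the bonds that change, the level, the medium and what was asked; it had no computed number of any kind. What it saw was this reaction: `C[CH:4]=[N+:1]=[N-:8].C1C[CH:9]=[C:7](C2OCCO2)C1>>C[C@@H:4]1[N:1]=[N:8][C@H:9]2CCC[C@@:7]12C1OCCO1`. The step drawn here, read from left to right, is a 1,3-dipolar cycloaddition of a diazo compound to an alkene. Partner A is `C[CH:4]=[N+:1]=[N-:8]`, which bears N1, C4 and N8, and partner B is `[CH:9]1=[C:7](C2OCCO2)CCC1`, which bears C7 and C9.

Anyone can read the same things off the drawing. In partner A the carbon C4 carries a methyl group and a hydrogen, and it is joined to the central nitrogen N1, which is joined in turn to the terminal nitrogen N8. Partner B is a ring of five carbons with a double bond between C7 and C9. C7 carries a second five-membered ring, a dioxolane with two oxygens, and C9 carries a hydrogen. C4-C7 forms and N8-C9 forms, so a new ring of five atoms closes through C4, N1, N8, C9 and C7. C4-N1 drops to a single bond, and C7-C9 drops to a single bond. In the product C7 has four carbon neighbours and is shared by both carbon-bearing rings of the fused skeleton. The methyl group stays on C4 and the dioxolane stays on C7.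

On the barrier, the forecaster judged the alkene to be unactivated, with the group on C7 neither a strong acceptor nor a strong donor. It reasoned that C4 would have to approach the very carbon that bears this group, and that this carbon would become quaternary. It thought the alkyl group on partner A would help a little. It concluded that the poor electronic match and the group on C7 should keep the barrier up with those of simple alkenes, away from the low values of electron-poor partners.

For the two forming bonds, the forecaster expected C4-C7 to be the shorter one at the transition state. It reasoned that C4, the electron-rich end, would pair with the carbon best able to bear positive character. N8-C9 should be the longer and weaker of the two. The forecaster judged the step to be strongly exothermic, with two new single bonds forming; it expected both bonds to be still long at the transition state and that state to lie early on the path.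

Now to the calculation, which starts from the frontier orbitals, where the gap from the HOMO of partner B to the LUMO of partner A at B3LYP-D3(BJ)/def2-SVP, 5.4 eV, is smaller than the gap from the HOMO of partner A to the LUMO of partner B at B3LYP-D3(BJ)/def2-SVP, 6.0 eV. Energies come next. Unless something else is named, barriers are counted from the separated molecules and given in enthalpy, in the gas phase, at ωB97M-V/def2-TZVP//B3LYP-D3(BJ)/def2-SVP. Bending each molecule into its saddle-point shape has a cost: the electronic distortion energy of partner B at B3LYP-D3(BJ)/def2-SVP in the gas phase, 9.1 kcal/mol, is smaller than that of partner A, 18.6 kcal/mol. In the calculation, the 18.6 kcal/mol of electronic energy to distort partner A, the 9.1 kcal/mol of electronic energy to distort partner B and the electronic interaction energy of -18.5 kcal/mol between them add up to the barrier of 9.2 kcal/mol in electronic energy above the separated molecules at B3LYP-D3(BJ)/def2-SVP in the gas phase. Looking at the surroundings, at B3LYP-D3(BJ)/def2-SVP, in electronic energy, the SMD (solvation model based on density) continuum model of acetonitrile in place of the gas phase raises the barrier, counted from the separated molecules, by 1.1 kcal/mol. In the same way, at B3LYP-D3(BJ)/def2-SVP, in electronic energy, the SMD (solvation model based on density) continuum model of toluene in place of the gas phase raises the barrier, counted from the separated molecules, by 1.2 kcal/mol. Across the levels tried in the calculation, with the saddle point and the minima on both sides kept as optimised at B3LYP-D3(BJ)/def2-SVP, the barrier in enthalpy above the separated molecules in the gas phase comes to 10.0 kcal/mol at B3LYP-D3(BJ)/def2-SVP, 13.1 kcal/mol at M06-2X/6-311+G(d,p), 11.9 kcal/mol at M06-2X/6-31G(d), 13.3 kcal/mol at ωB97X-D/def2-SVP and 14.5 kcal/mol at ωB97M-V/def2-TZVP. The blind forecast of 21.0 kcal/mol for the barrier in enthalpy above the separated molecules at ωB97M-V/def2-TZVP//B3LYP-D3(BJ)/def2-SVP in the gas phase turned out 6.5 kcal/mol too high.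

For the whole step, the calculation has a -40.7 kcal/mol reaction energy at ωB97M-V/def2-TZVP//B3LYP-D3(BJ)/def2-SVP in the gas phase, in enthalpy, between the separate, relaxed molecules of the two sides.

Now the geometry, where the reacting atoms form a ring of five atoms at the transition state. The optimised saddle point has C4-C7 measuring 2.30 Å at the transition state. The forecast of 2.20 Å for C4-C7 turned out 0.10 Å too short, which counts as a hit. On the nitrogen side the same structure has N8-C9 measuring 2.24 Å. The forecast of 2.42 Å for N8-C9 turned out 0.18 Å too long. The guess that C4-C7 would be the shorter of the two forming bonds did not hold. For comparison, the finished ring has C4-C7 measuring 1.56 Å at the product end of the path and N8-C9 measuring 1.48 Å.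

By bond order is meant the Wiberg bond order in the IAO basis, by charge the IAO charge, at B3LYP-D3(BJ)/def2-SVP. The saddle point carries C4-C7 with a bond order of 0.32 at the transition state and N8-C9 with a bond order of 0.31. Among the bonds of the starting molecules, the same structure has C4-N1 with a bond order of 1.28, C7-C9 with a bond order of 1.51 and N1-N8 with a bond order of 2.26. C4-C7 has covered 33% of the way to its product bond order, and N8-C9 has covered 31% of the way to its product bond order. On average the two forming bonds stand at 32% of their change in bond order, with a synchronicity of 0.96 at the transition state. Along the path the bonds change in one stage. On the look of the saddle point, the blind forecast that the transition state would be early holds: the transition state is early.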